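Start with the bonds, in `[CH:9]#[N+:2][NH-:4].c1ccc([C:7](C2CC2)=[O:8])cc1>>c1ccc([C@:7]2(C3CC3)[NH:4][N:2]=[CH:9][O:8]2)cc1`: C9-O8 and N4-C7 have to form. O8-C7 drops to a single bond. C9-N2 is drawn triple on the left and double on the right. N2-N4 is drawn single on both sides.

Now the partners, atom by atom. In `[CH:9]#[N+:2][NH-:4]` three atoms stand in a row: C9 carries one hydrogen, N2 carries the formal plus charge, and N4 carries one hydrogen and the formal minus charge. In `c1ccc([C:7](C2CC2)=[O:8])cc1` the carbonyl carbon C7 is bonded to O8, to a phenyl group and to a cyclopropyl group. The two ends of the row are the atoms that find new partners: C9 goes to O8, and N4 goes to C7. N2 gets no new bond. In `c1ccc([C@:7]2(C3CC3)[NH:4][N:2]=[CH:9][O:8]2)cc1` the phenyl and cyclopropyl groups both stay on C7, and C9 and N4 each keep their hydrogen. The formal charges of the left side are gone on the right. The drawn product holds a five-membered ring with two carbons, two nitrogens and one oxygen. Going round it from C7, the atoms run N4, N2, C9, O8 and back to C7.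

The step drawn here, read from left to right, is a 1,3-dipolar cycloaddition of a nitrile imine to a carbonyl group.

Conventions, for when I reread this: unless something else is named, barriers are counted from the complex of the two partners and given in electronic energy, in the gas phase, at B3LYP-D3(BJ)/def2-SVP, and the bond orders are of Wiberg's kind, in the IAO basis.

For the atom pairs C9, O8 and N4, C7, the point at 24% of the stretch of the path in which the bonds change has an electronic energy at B3LYP-D3(BJ)/def2-SVP in the gas phase of 12.5 kcal/mol above the complex of the two partners, with 2.23 Å for C9-O8 (bond order 0.13), 2.37 Å for N4-C7 (0.14).

Where does the transition state lie on this stretch? 42% of the stretch of the path in which the bonds change lies before the transition state.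

What do C9-O8 and N4-C7 look like at that place? The point at 42% of the stretch of the path in which the bonds change has an electronic energy at B3LYP-D3(BJ)/def2-SVP in the gas phase of 15.4 kcal/mol above the complex of the two partners, with 2.01 Å for C9-O8 (bond order 0.30), 2.21 Å for N4-C7 (0.29).

How high is that transition state? It stands at a 15.4 kcal/mol barrier in electronic energy above the complex of the two partners at B3LYP-D3(BJ)/def2-SVP in the gas phase. Beside it stands a 16.0 kcal/mol barrier in electronic energy above the complex of the two partners at ωB97M-V/def2-TZVP//B3LYP-D3(BJ)/def2-SVP in the gas phase.

How far have the two forming bonds come there? Early or late is judged here by the bond orders: on average the two forming bonds have come 29% of their way at the transition state (early under 40%, late over 60%), which makes it early; the place on the way, in per cent of the stretch, is a second measure. The path has a single stage.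

Turning to C9-O8 and N4-C7 once more, the point at 98% of the stretch of the path in which the bonds change has an electronic energy at B3LYP-D3(BJ)/def2-SVP in the gas phase of 27.1 kcal/mol below the complex of the two partners, with 1.39 Å for C9-O8 (bond order 1.00), 1.65 Å for N4-C7 (0.86). The point at 98% of that stretch is not the path's end: its energy stands 7.3 kcal/mol above the minimum at the product end of the path. The step has a reaction energy that comes to -34.4 kcal/mol in electronic energy between the minima at the two ends of the path at B3LYP-D3(BJ)/def2-SVP in the gas phase.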